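Which groups sit on the reacting atoms of `C[C@H:9]1[CH:5]=[C:2](c2ccoc2)[CH2:3][C:4](=O)[O:8]1>>C/[CH:9]=[CH:5]\[C:2](c1ccoc1)=[CH2:3].O=[C:4]=[O:8]`? C9 carries a methyl group and one hydrogen, and it is bonded to the ring oxygen O8 and to the alkene carbon C5. C5 carries one hydrogen. C2, the other end of that double bond, carries a furan ring, joined through a furan carbon that is not next to the furan oxygen. C3 is a methylene group between C2 and the carbonyl carbon C4, and C4 bears the carbonyl oxygen and O8.

What kind of ring is this? The ring of `C[C@H]1C=C(c2ccoc2)CC(=O)O1` has six members, five carbons and one oxygen, and it is a cyclic ester that holds one carbon-carbon double bond.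

What leaves? C4, O8 and the carbonyl oxygen make up `O=[C:4]=[O:8]`, carbon dioxide. Two ring bonds tie this unit to the rest of the molecule: C3-C4 and C9-O8. Both break in this step. O8-C4 rises to a double bond, so the departing unit ends with two carbon-oxygen double bonds.

What remains? The four carbons C9, C5, C2 and C3 stay linked in a chain, with the methyl group on C9 and the furan ring on C2. That chain is the diene `[CH2:3]=[C:2](/[CH:5]=[CH:9]\C)c1ccoc1`. C3-C2 rises to a double bond, C5-C9 rises to a double bond, and C2-C5 drops to a single bond. C9 is a stereocentre as drawn in the reactant, and in the diene it is an alkene carbon. The furan ring takes part in none of these bond changes.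

How high is the saddle point of this step?

No structure was relaxed in a solvent: each number there rests on single points at the gas-phase geometries and is set against the gas phase; energies are electronic, at B3LYP-D3(BJ)/def2-SVP, the barrier counted from the minimum at the reactant end of the path; 0.5 kcal/mol or less counts as about the same. The calculation gives this step a barrier of 40.6 kcal/mol in the gas phase.

With the conductor-like model, acetonitrile lowers the barrier by 4.0 kcal/mol; toluene lowers it by 2.1 kcal/mol. With SMD, acetonitrile lowers the barrier by 3.0 kcal/mol; toluene lowers it by 1.3 kcal/mol. For acetonitrile SMD leaves the barrier 1.0 kcal/mol above the conductor-like model's, the larger of the two gaps between the models.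

By charge is meant the IAO charge. The labelled atoms are the ring atoms C2, C3, C4, C5, O8 and C9 as drawn: at them C3-C4 and C9-O8 break, C3-C2, C5-C9 and O8-C4 each rise to a double bond, and C2-C5 drops to a single bond. The labelled atoms bear 0.21 e more charge, whatever its sign, at the transition state than at the reactant end of the path. Of every 100 steps computed alike whose labelled atoms bear over 0.10 e more charge, signs aside, at the transition state, acetonitrile in the conductor-like model lowers the barrier in 64, leaves it about the same in 20 and raises it in 16: this step is one of the 64 with the lower barrier; in SMD acetonitrile lowers this step's barrier.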